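I start from the drawing: `CC(C)C[C:2]1=[CH:4][CH2:6][S:5](=O)(=O)[C@H:8]1C>>CC(C)C/[C:2]([CH:4]=[CH2:6])=[CH:8]/C.O=[S:5]=O`. The ring on the left has five atoms: C2, C4, C6, S5 and C8. S5 carries two oxygens. C6 is a methylene group next to S5. C8 carries a methyl group and one hydrogen, and it is bonded to S5 and to C2. C2 carries the isobutyl group and is double-bonded to C4.

On the right the ring is gone. Two bonds break: C6-S5 and C8-S5. S5 leaves with its two oxygens. C4-C2 drops to a single bond. C6-C4 rises to a double bond, and C2-C8 rises to a double bond.

The step drawn here, read from left to right, is a cheletropic loss of sulfur dioxide from a 3-sulfolene to a diene.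

Now my questions. How high is the barrier? What does the reaction energy come to? How far do these numbers differ from one level to another?

I fix the ground next. The saddle point and the minima on both sides were optimised at B3LYP-D3(BJ)/def2-SVP. Every other level I take is a single point on those geometries. The level is B3LYP-D3(BJ)/def2-SVP in the gas phase and the energies are given in electronic energy, unless something else is named; a barrier is counted from the reactant at its lowest located minimum.

I begin with the level of the geometries. The calculation has a 23.6 kcal/mol barrier in electronic energy above the reactant at its lowest located minimum at B3LYP-D3(BJ)/def2-SVP in the gas phase. For the two sides I write down a reaction energy in electronic energy between the separate, relaxed molecules of the two sides at B3LYP-D3(BJ)/def2-SVP in the gas phase that comes to 11.7 kcal/mol.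

I take the dispersion term away now. That leaves a 22.0 kcal/mol barrier in electronic energy above the reactant at its lowest located minimum at B3LYP/def2-SVP//B3LYP-D3(BJ)/def2-SVP in the gas phase. For the two sides I note a reaction energy in electronic energy between the separate, relaxed molecules of the two sides at B3LYP/def2-SVP//B3LYP-D3(BJ)/def2-SVP in the gas phase that comes to 2.5 kcal/mol. At B3LYP-D3(BJ)/def2-SVP, in electronic energy, the D3(BJ) dispersion term raises the barrier, counted from the reactant at its lowest located minimum, by 1.6 kcal/mol.

I put the dispersion term back and change the basis set. Now I have a 25.8 kcal/mol barrier in electronic energy above the reactant at its lowest located minimum at B3LYP-D3(BJ)/6-31G(d)//B3LYP-D3(BJ)/def2-SVP in the gas phase. Beside it I set a reaction energy in electronic energy between the separate, relaxed molecules of the two sides at B3LYP-D3(BJ)/6-31G(d)//B3LYP-D3(BJ)/def2-SVP in the gas phase that comes to 14.4 kcal/mol. Going from B3LYP-D3(BJ)/def2-SVP to B3LYP-D3(BJ)/6-31G(d)//B3LYP-D3(BJ)/def2-SVP, in electronic energy in the gas phase, raises the barrier, counted from the reactant at its lowest located minimum, by 2.1 kcal/mol.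

I move on to ωB97X-D/def2-SVP. Here I read a 32.9 kcal/mol barrier in electronic energy above the reactant at its lowest located minimum at ωB97X-D/def2-SVP//B3LYP-D3(BJ)/def2-SVP in the gas phase. For the two sides I have a reaction energy in electronic energy between the separate, relaxed molecules of the two sides at ωB97X-D/def2-SVP//B3LYP-D3(BJ)/def2-SVP in the gas phase that comes to 16.0 kcal/mol. Going from B3LYP-D3(BJ)/def2-SVP to ωB97X-D/def2-SVP//B3LYP-D3(BJ)/def2-SVP, in electronic energy in the gas phase, raises the barrier, counted from the reactant at its lowest located minimum, by 9.2 kcal/mol.

One level remains: ωB97X-D/def2-TZVP. It gives a 37.4 kcal/mol barrier in electronic energy above the reactant at its lowest located minimum at ωB97X-D/def2-TZVP//B3LYP-D3(BJ)/def2-SVP in the gas phase. For the two sides I write a reaction energy in electronic energy between the separate, relaxed molecules of the two sides at ωB97X-D/def2-TZVP//B3LYP-D3(BJ)/def2-SVP in the gas phase that comes to 19.0 kcal/mol. Going from B3LYP-D3(BJ)/def2-SVP to ωB97X-D/def2-TZVP//B3LYP-D3(BJ)/def2-SVP, in electronic energy in the gas phase, raises the barrier, counted from the reactant at its lowest located minimum, by 13.7 kcal/mol.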